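How does this ring lose carbon dioxide, and which of its bonds gives way first?

Good question, and we can start from the drawing alone. The reactant is `CC[C:9]1=[C:3](Cl)[CH2:2][O:6][C:1](=O)[CH2:8]1`. The ring as drawn has six atoms. C9 carries an ethyl group, and its neighbour C3 carries a chlorine atom, with a double bond joining the two. C2, on the far side of C3, is a methylene group bonded to the ring oxygen O6, and C8, on the far side of C9, is a second methylene group. C1 sits between O6 and C8 and carries the carbonyl oxygen, so O6, C1 and that oxygen make up the ester group of the ring.

The whole step as drawn is `CC[C:9]1=[C:3](Cl)[CH2:2][O:6][C:1](=O)[CH2:8]1>>CC[C:9]([C:3](Cl)=[CH2:2])=[CH2:8].O=[C:1]=[O:6]`. The step drawn here, read from left to right, is a retro-hetero-Diels-Alder loss of carbon dioxide from a 3,6-dihydro-2-pyranone to a diene. Read the two sides against each other and the bond changes appear. C8-C1 breaks and C2-O6 breaks. C8-C9 rises to a double bond, C3-C2 rises to a double bond and O6-C1 rises to a double bond. C9-C3 drops to a single bond. C1 and O6 leave with the carbonyl oxygen as carbon dioxide. The other product is a diene whose four chain carbons are C8, C9, C3 and C2, with the ethyl group on C9 and the chlorine on C3.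

Before any numbers, here is what a forecaster expected from the structures. The forecaster reasoned that the electrons would move in a cycle round the ring, so the step should pass through a single transition state in one continuous stage with no intermediate. The forecaster argued that C2-O6 would be intrinsically weaker than C8-C1, and it reasoned that the lone pairs of O6 would assist the cleavage. The chlorine on C3 was expected to help stabilise the developing allylic character at C2, but that premise is probably mistaken, since the chlorine sits on the middle carbon of the allyl unit, where it can give little help by resonance. C8-C1 should wait until C1 had started to linearise, so C2-O6 should change earlier, with both bonds stretched in the same transition state. The forecaster expected the electronic energy change to be close to neutral or slightly uphill, so the transition state should sit roughly midway between the two ends in geometry. The forecaster judged the ring stable and the step thermally demanding, and it reasoned that the alkyl and chloro substituents would lower the barrier somewhat.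

Now we follow the path from the reactant end, with two conventions in hand. What follows is electronic energy at B3LYP-D3(BJ)/def2-SVP in the gas phase wherever nothing else is named, with each barrier counted from the minimum at the reactant end of the path. By bond order is meant the Wiberg bond order in the IAO basis, by charge the IAO charge. Keep your eye on C8-C1 and C2-O6, the two bonds that break, and note their lengths and bond orders at each point where we stop.

2% into the stretch of the path in which the bonds change, the electronic energy at B3LYP-D3(BJ)/def2-SVP in the gas phase stands at 12.8 kcal/mol above the minimum at the reactant end of the path; C8-C1 is 1.53 Å long (bond order 0.94), C2-O6 is 1.59 Å long (0.85).

Next comes the saddle point of the path. Where does the transition state lie? The transition state lies at 52% of the stretch of the path in which the bonds change. The blind forecast that the transition state would be central holds: judged by how far the bond changes have come, the transition state is central. At that saddle point the same two bonds are the ones to read.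

52% into the stretch of the path in which the bonds change, the electronic energy at B3LYP-D3(BJ)/def2-SVP in the gas phase stands at 39.9 kcal/mol above the minimum at the reactant end of the path; C8-C1 is 1.75 Å long (bond order 0.63), C2-O6 is 2.20 Å long (0.28). The point at 52% of that stretch is not the path's end: its energy stands 39.7 kcal/mol above the minimum at the product end of the path. The step has a reaction energy of 0.2 kcal/mol in electronic energy between the minima at the two ends of the path at B3LYP-D3(BJ)/def2-SVP in the gas phase.

How high is the climb, then? The calculation gives a 39.9 kcal/mol barrier in electronic energy above the minimum at the reactant end of the path at B3LYP-D3(BJ)/def2-SVP in the gas phase. Beside it stands a 45.3 kcal/mol barrier in electronic energy above the minimum at the reactant end of the path at ωB97M-V/def2-TZVP//B3LYP-D3(BJ)/def2-SVP in the gas phase. The blind forecast of 40.0 kcal/mol for the barrier in electronic energy above the minimum at the reactant end of the path at B3LYP-D3(BJ)/def2-SVP in the gas phase lies 0.1 kcal/mol over the calculated value and counts as a hit.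

Do C8-C1 and C2-O6 change together, or one after the other? C2-O6 is half changed at 40% of the stretch of the path in which the bonds change, and C8-C1 is half changed at 62% of that stretch. At the saddle point itself, C2-O6 is further along than C8-C1 at the transition state. Turning to the sequence of the two bonds, the blind forecast that C2-O6 would change before C8-C1 along the path holds: along the path C2-O6 changes before C8-C1. As for the shape of the whole path, the forecast that the path would run in one stage holds: along the path the bonds change in one stage.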